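`C[CH:1]=[C:8]=O.N[C:9](O)=[O:2]`

Groups first. C1 carries a methyl group and a hydrogen, and a double bond joins it to C8. C8 also carries the ketene oxygen by a double bond. C9 carries an amino group and a hydroxyl group, and O2 is its carbonyl oxygen. Here is the reaction as drawn: `C[CH:1]=[C:8]=O.N[C:9](O)=[O:2]>>C[CH:1]1[O:2][C:9](N)(O)[C:8]1=O`.

I read off the changes. C8-C9 forms. C1-O2 forms. C1-C8 drops to a single bond. C9-O2 drops to a single bond. The product as drawn holds a four-membered ring.

Now the expectations from the structures alone. The forecaster judged the electronic match to be poor. The forecaster reasoned that C8 would be the electrophilic site of the ketene and C1 its nucleophilic site. It reasoned that C9 would be electrophilic and O2 nucleophilic. The forecaster concluded that each new bond would join like with like. It concluded that neither bond could form through a comfortable zwitterionic route. The forecaster expected a single stage with no intermediate. The forecaster guessed a figure for the barrier.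

The forecaster expected C8-C9 to change before C1-O2 because C8 would have the lowest empty orbital in the system. It reasoned that C9 would then push electron density onto O2. It reasoned that O2 would then swing toward C1. The forecaster expected a central transition state because the ring should pay off only once both bonds had formed substantially.

Now I walk the path. What follows is electronic energy at B3LYP-D3(BJ)/def2-SVP in the gas phase wherever nothing else is named, with each barrier counted from the complex of the two partners. The bond orders are of Wiberg's kind, in the IAO basis.

I start with the pair C8-C9 and C1-O2. At 2% of the stretch of the path in which the bonds change the electronic energy at B3LYP-D3(BJ)/def2-SVP in the gas phase is 54.6 kcal/mol above the complex of the two partners, with C8-C9 at 2.15 Å (bond order 0.08), C1-O2 at 2.25 Å (0.02).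

Where does the transition state lie? The transition state comes at 35% of the stretch of the path in which the bonds change. I check the same pair, C8-C9 and C1-O2, at that spot. At 35% of the stretch of the path in which the bonds change the electronic energy at B3LYP-D3(BJ)/def2-SVP in the gas phase is 83.4 kcal/mol above the complex of the two partners, with C8-C9 at 1.88 Å (bond order 0.43), C1-O2 at 2.12 Å (0.23).

How high is the climb? The calculation finds a barrier in electronic energy above the complex of the two partners at ωB97M-V/def2-TZVP//B3LYP-D3(BJ)/def2-SVP in the gas phase that comes to 85.2 kcal/mol. Beside it stands a barrier in electronic energy above the complex of the two partners at B3LYP-D3(BJ)/def2-SVP in the gas phase that comes to 83.4 kcal/mol. The blind forecast of 40.0 kcal/mol for the barrier in electronic energy above the complex of the two partners at B3LYP-D3(BJ)/def2-SVP in the gas phase came out 43.4 kcal/mol too low.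

Next, the place of the saddle point. The blind forecast that the transition state would be central does not hold: judged by how far the bond changes have come at the transition state, 38% on average (under 40% early, over 60% late), the transition state is early; the per cent of the stretch says where it lies on the way, which is another measure.

Do C8-C9 and C1-O2 change together or one after the other? C8-C9 reaches half of its change at 35% of the stretch of the path in which the bonds change, and C1-O2 reaches half of its change at 46% of that stretch. At the transition state, C8-C9 is further along than C1-O2. The blind forecast that C8-C9 would change before C1-O2 along the path has the numbers leaning its way: they put C8-C9 ahead, though not by enough on every measure for a firm call.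

The forecast that the path would run in one stage holds: along the path the bonds change in one stage.

The point at 35% of the stretch of the path in which the bonds change is not the path's end: its energy stands 61.3 kcal/mol above the minimum at the product end of the path. That leaves a reaction energy of 22.1 kcal/mol in electronic energy between the minima at the two ends of the path at B3LYP-D3(BJ)/def2-SVP in the gas phase.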